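The groups at the reacting atoms can be read off the drawn reaction: `COC(=O)O[C:3]1=[C:8](C)[C:6](=[O:5])[C:10](=[O:2])[O:4]1>>COC(=O)O[C:3]([C:8](C)=[C:6]=[O:5])=[O:4].[C-:10]#[O+:2]`. The step drawn here, read from left to right, is a loss of carbon monoxide from a furan-2,3-dione to an alpha-oxoketene. The reactant `COC(=O)O[C:3]1=[C:8](C)[C:6](=[O:5])[C:10](=[O:2])[O:4]1` is built on a five-membered ring of four carbons and one oxygen, in the ring sequence O4, C3, C8, C6, C10. C3 carries the single-bonded oxygen of a methyl carbonate group, which stands outside the ring, and C3 is joined to O4 by a single bond and to C8 by a double bond. C8 bears a methyl group beside its two ring neighbours. C6 and C10 are adjacent carbonyl carbons. C6 carries O5 as a ketone oxygen and stands between C8 and C10. C10, the carbonyl carbon of a cyclic ester, carries O2 and is bonded to the ring oxygen O4. Two bonds break in this step, O4-C10 and C10-C6, and both belong to C10, so the ring opens and C10 departs with O2 as `[C-:10]#[O+:2]`. C10-O2 rises to a triple bond as drawn. O4-C3 rises to a double bond, C6-C8 rises to a double bond, and C8-C3 drops to a single bond. What is new in the open-chain product `COC(=O)O[C:3](=[O:4])[C:8](C)=[C:6]=[O:5]` is a carbonyl group at C3, where O4 stands beside the carbonate oxygen, and a cumulated chain from C8 through C6 to O5. The methyl group remains on C8 and the carbonate group remains on C3. Both barriers are electronic energies in the gas phase, counted from the reactant at its lowest located minimum, on geometries from B3LYP-D3(BJ)/def2-SVP. 21.8 kcal/mol at B3LYP/def2-SVP, 21.6 kcal/mol at B3LYP-D3(BJ)/def2-SVP: this step's barrier moves by -0.2 kcal/mol between the two. That move has a median of -0.5 kcal/mol in its class (219 steps computed alike) and runs from -1.0 kcal/mol to -0.2 kcal/mol in eight of ten: this step lies at the upper edge of that span. Between B3LYP/def2-SVP and B3LYP-D3(BJ)/def2-SVP the class's median move is small, -0.5 kcal/mol: on a next step of this class computed alike it is the allowance that counts: 0.5 kcal/mol around the barrier at B3LYP/def2-SVP with the median added, as in eight of ten or more of these steps. For this step the sum is 21.3 kcal/mol and the barrier at B3LYP-D3(BJ)/def2-SVP 21.6 kcal/mol: 0.3 kcal/mol apart, within the allowance.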